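Notes to self on `CCOC(=O)[C@H:1]([CH:4]=[CH2:8])[O:9][C:7]#[N:5]>>CCOC(=O)/[CH:1]=[CH:4]\[CH2:8][N:5]=[C:7]=[O:9]`. Start with what sits where. C1 carries three things: the ethyl ester group, the vinyl group made of C4 and C8, and the oxygen O9. O9 in turn holds the cyanate carbon C7, which is triply bonded to the terminal nitrogen N5. C8 is the free methylene end of the vinyl group. In the product `CCOC(=O)/[CH:1]=[CH:4]\[CH2:8][N:5]=[C:7]=[O:9]` the nitrogen sits on C8, the alkene lies between C1 and C4 next to the ester group, and the three heteroatom-chain atoms N5, C7 and O9 are now an isocyanate.

Reading the bonds off the two drawings: N5-C8 forms and O9-C1 breaks. C1-C4 rises to a double bond, and C4-C8 drops to a single bond. C7-O9 rises to a double bond, and N5-C7 goes from triple to double as drawn. Everything happens in the same step. At the saddle point the reacting atoms form a ring of six atoms, and the ester carbonyl group is s-cis to the forming C1-C4 double bond. The saddle point and the minima on both sides were optimised at B3LYP-D3(BJ)/def2-SVP in the gas phase; the other levels are single points on those geometries.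

What is open: how high is the barrier, and by how much does the number differ when another level is put on the same set of geometries?

Convention for these notes: unless something else is named, an energy here is an electronic energy at B3LYP-D3(BJ)/def2-SVP in the gas phase, and a barrier is counted from the reactant at its lowest located minimum.

Shifts come ahead of the absolute values. With the dispersion term left off, going from B3LYP-D3(BJ)/def2-SVP to B3LYP/def2-SVP//B3LYP-D3(BJ)/def2-SVP, in electronic energy in the gas phase, raises the barrier, counted from the reactant at its lowest located minimum, by 1.6 kcal/mol. For the next name, going from B3LYP-D3(BJ)/def2-SVP to PBE0-D3(BJ)/def2-SVP//B3LYP-D3(BJ)/def2-SVP, in electronic energy in the gas phase, raises the barrier, counted from the reactant at its lowest located minimum, by 3.3 kcal/mol. Then going from B3LYP-D3(BJ)/def2-SVP to M06-2X/6-31G(d)//B3LYP-D3(BJ)/def2-SVP, in electronic energy in the gas phase, raises the barrier, counted from the reactant at its lowest located minimum, by 8.1 kcal/mol. Finally, going from B3LYP-D3(BJ)/def2-SVP to ωB97M-V/def2-TZVP//B3LYP-D3(BJ)/def2-SVP, in electronic energy in the gas phase, raises the barrier, counted from the reactant at its lowest located minimum, by 5.9 kcal/mol.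

Now the barriers themselves, same order. The starting value is a barrier in electronic energy above the reactant at its lowest located minimum at B3LYP-D3(BJ)/def2-SVP in the gas phase that comes to 12.6 kcal/mol. The single point that comes next yields a barrier in electronic energy above the reactant at its lowest located minimum at B3LYP/def2-SVP//B3LYP-D3(BJ)/def2-SVP in the gas phase that comes to 14.1 kcal/mol. After it stands a barrier in electronic energy above the reactant at its lowest located minimum at PBE0-D3(BJ)/def2-SVP//B3LYP-D3(BJ)/def2-SVP in the gas phase that comes to 15.9 kcal/mol. The calculation then finds a barrier in electronic energy above the reactant at its lowest located minimum at M06-2X/6-31G(d)//B3LYP-D3(BJ)/def2-SVP in the gas phase that comes to 20.6 kcal/mol. The remaining entry is a barrier in electronic energy above the reactant at its lowest located minimum at ωB97M-V/def2-TZVP//B3LYP-D3(BJ)/def2-SVP in the gas phase that comes to 18.4 kcal/mol.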